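Start with the drawing, `N#CC[C:8]#[N+:4][S-:1].CC[CH:5]=[C:6](C)C>>CC[C@@H:5]1[C:8](CC#N)=[N:4][S:1][C:6]1(C)C`, and with what sits on the reacting atoms. In `N#CC[C:8]#[N+:4][S-:1]` a methylene carrying a cyano group stands on C8. C8 is triple-bonded to N4, and N4 carries S1 at the end of the chain, with a formal positive charge on N4 and a formal negative charge on S1. In `CC[CH:5]=[C:6](C)C` the double bond runs between C5 and C6. C5 bears an ethyl group and a hydrogen, and C6 bears two methyl groups.

Now the product side. C8-C5 forms as a new bond, and S1-C6 forms as a new bond in the same step. C5-C6 drops to a single bond, and C8-N4, drawn triple in the reactant, stands as a double bond in the product. C5, C8, N4, S1 and C6 are now linked in a loop, so a five-membered ring closes, and the cyano-bearing methylene stays on C8 as a side chain.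

As drawn, from left to right, this step is a 1,3-dipolar cycloaddition of a nitrile sulfide to an alkene.

The saddle point and the minima on both sides of it were optimised at B3LYP-D3(BJ)/def2-SVP. The other two levels, B3LYP-D3(BJ)/6-31G(d) and ωB97X-D/def2-SVP, are single points on those structures. A barrier always belongs to some level, and that is what I want to look at here. How far does this barrier differ when the basis set changes? How far does it differ when the functional changes?

For all that comes next, energies are given in electronic energy at B3LYP-D3(BJ)/def2-SVP in the gas phase, unless something else is named, and a barrier is counted from the separated molecules.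

Take the change of basis set to begin with. Set against B3LYP-D3(BJ)/def2-SVP, B3LYP-D3(BJ)/6-31G(d)//B3LYP-D3(BJ)/def2-SVP moves the barrier, counted from the separated molecules, by 0.0 kcal/mol, which counts as about the same, both in electronic energy in the gas phase.

Then comes the change of functional, with the basis set kept. Set against B3LYP-D3(BJ)/def2-SVP, ωB97X-D/def2-SVP//B3LYP-D3(BJ)/def2-SVP raises the barrier, counted from the separated molecules, by 4.0 kcal/mol, both in electronic energy in the gas phase.

So how high is the barrier itself, level by level? The barrier in electronic energy above the separated molecules in the gas phase, always with the saddle point and the minima on both sides as optimised at B3LYP-D3(BJ)/def2-SVP, comes to 3.6 kcal/mol at B3LYP-D3(BJ)/def2-SVP, 3.6 kcal/mol at B3LYP-D3(BJ)/6-31G(d) and 7.6 kcal/mol at ωB97X-D/def2-SVP.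

Now the whole step, from the two open-chain partners to the ring `CC[C@@H]1C(CC#N)=NSC1(C)C`. How much energy does the step release at each level? The calculation reaches a reaction energy of -50.4 kcal/mol in electronic energy between the separate, relaxed molecules of the two sides at B3LYP-D3(BJ)/def2-SVP in the gas phase.

With the basis set changed, the entry is a reaction energy of -51.0 kcal/mol in electronic energy between the separate, relaxed molecules of the two sides at B3LYP-D3(BJ)/6-31G(d)//B3LYP-D3(BJ)/def2-SVP in the gas phase.

With the functional changed, the entry is a reaction energy of -57.4 kcal/mol in electronic energy between the separate, relaxed molecules of the two sides at ωB97X-D/def2-SVP//B3LYP-D3(BJ)/def2-SVP in the gas phase.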